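A: The forecaster could see the structures and which bonds change, and it could see no number from the calculation.

B: What was drawn?

A: The reaction is `o1cc(cc1)-c1cc(c2n(c1)[c:4](c(n2)C(N1CCC(c2sccc2)CC1)=O)[Cl:2])C(F)(F)F.Fc1cc[c:7]([O-:3])cc1>>c1occc1-c1cc(c2nc(C(N3CCC(c4sccc4)CC3)=O)[c:4](n2c1)[O:3][c:7]1ccc(cc1)F)C(F)(F)F.[Cl-:2]`. In the substrate C4 bears Cl2, and in the 4-fluorophenoxide O3 is bonded to C7. In the product C4 bears O3, and Cl2 is chloride. C4-O3 forms and C4-Cl2 breaks.

B: The change drawn is an attack by an anionic nucleophile on a halogen-bearing aromatic carbon.

A: The forecaster reasoned that C4 was no especially electrophilic site, because the bridgehead ring nitrogen beside it would donate electron density. It reasoned that attack at C4 would push charge onto the neighbouring carbon and into the amide carbonyl. The trifluoromethyl group should lower the electron density of the whole system, and the chlorine should withdraw inductively.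

B: And the nucleophile?

A: The forecaster assumed a bare anion in the gas phase, stabilised by ion-dipole contacts before attack. It expected attack to cost the five-membered ring its aromatic character.

B: And a barrier from all that?

A: The forecaster inferred one from these opposing effects.

B: What about the two bonds at the saddle point?

A: The forecaster expected C4-O3 to be substantially bonded there but longer than in the product. It reasoned that ring puckering and charge build-up would loosen C4-Cl2, and that this bond would be stretched noticeably beyond its normal length.

B: Now the calculation. How large is the barrier?

A: Behind the energies and coordinates stands a neural network potential, OrbMol v2. The scale is gas-phase electronic energy, from the complex of both partners. The step carries a barrier of 22.9 kcal/mol, and the blind guess of 19.0 kcal/mol for the barrier ended up 3.9 kcal/mol too low. Only one starting arrangement and conformer of the partners was followed.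

B: And the overall energy change?

A: This step has a reaction energy of -20.0 kcal/mol, from the first minimum to the last, the products lying together as one complex.

B: How far have the bonds come at the transition state?

A: Wiberg bond orders and charges are from GFN2-xTB. The computation shows a C4-O3 bond order of 0.47 in the transition state, a C4-Cl2 bond order of 0.92 and a C7-O3 bond order of 1.17.

B: And the lengths, taking the new bond?

A: The optimised structures give C4-O3 of length 1.35 Å in the path's last minimum. Then comes C4-O3 at 1.79 Å at the saddle, and the guess of 1.87 Å for C4-O3 turned out 0.08 Å too long.

B: And the bond to chlorine?

A: The computation shows C4-Cl2 at 1.70 Å in the path's first minimum. Then comes C4-Cl2 at 1.77 Å in the transition structure, and the guess of 2.10 Å for C4-Cl2 turned out 0.33 Å too long. The potential approximates ωB97M-V/def2-TZVPD. A shift fitted to DFT on similar steps lowered the energy of the saddle point by three tenths of a kcal/mol.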